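In the reactant, `N#C[S@:9]([S:1][CH3:4])=[O:3]`, the sulfur S9 bears a cyano group and is drawn as a stereocentre, while the neighbouring sulfur S1 bears a methyl group, whose carbon is C4 and one of whose hydrogens is H4. The step as drawn is `N#C[S@:9]([S:1][CH3:4])=[O:3]>>[CH2:4]=[S:1].N#C[S:9][OH:3]`.

As drawn, from left to right, this step is a syn elimination of a thiosulfinate over five centres, giving a thiocarbonyl compound and a sulfenic acid.

The left side holds one molecule and the right side two. The thiocarbonyl compound is `[CH2:4]=[S:1]`, with S1 doubly bonded to C4, which keeps two hydrogens. The sulfenic acid is `N#C[S:9][OH:3]`, with a hydroxyl group made of O3 and H4 on S9, and it has no stereocentre at S9 as drawn. Two bonds break, H4-C4 and S1-S9, and one forms, H4-O3. C4-S1 rises to a double bond. S9-O3, drawn double in the reactant, drops to a single bond. The atoms H4, C4, S1, S9 and O3 make up the ring of five atoms at the transition state.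

The two reaction energies told here are taken between the separate, relaxed molecules of the two sides, as the product side's energy less the reactant side's; the level is B3LYP-D3(BJ)/def2-SVP in the gas phase, for geometries and harmonic frequencies too; throughout this class one molecule becomes two; each species counts as an ideal gas at 1 atm, 298.15 K. This step's reaction energy: 10.8 kcal/mol in electronic energy, -2.2 kcal/mol in free energy; the correction is -13.0 kcal/mol. One molecule ends as two, so vibration has turned into free motion: the entropy term alone comes to -11.0 kcal/mol; beside the entropy term stands -2.0 kcal/mol of zero-point energy and thermal enthalpy. Leaving the class aside and counting all 8,144 computed steps in which one molecule becomes two, none larger than 24 non-hydrogen atoms, the median correction is -15.1 kcal/mol, four in five from -17.1 kcal/mol to -13.3 kcal/mol; where no class is known, take 15.1 kcal/mol off the electronic reaction energy and keep a margin of 2.0 kcal/mol. The margin is too narrow for some kinds of splitting, though, which take off about 18 kcal/mol. Among 83 counted steps of this class the median correction is -14.2 kcal/mol; -15.4 kcal/mol to -13.5 kcal/mol holds four in five; this step's own correction lies over that range. The class's rule gives a further step's reaction energy in free energy as its electronic reaction energy less 14.2 kcal/mol, give or take 1.2 kcal/mol (how far that range reaches from its median); both margins are on the correction between the two kinds of energy, neither on the level's own error. For this step the coarser estimate is -4.3 kcal/mol, the computed value -2.2 kcal/mol: 2.1 kcal/mol away, outside the coarser rule's margin of 2.0 kcal/mol. Worked with the class's median, 10.8 kcal/mol less 14.2 kcal/mol comes to -3.4 kcal/mol, 1.2 kcal/mol from the computed -2.2 kcal/mol, inside the class's margin of 1.2 kcal/mol; the nearer estimate is the class's; since the class's margin is the longer side of the class's range, a step beyond the end nearer the median can still lie inside that margin. Oxidised sulfur needs a larger basis than def2-SVP. B3LYP-D3(BJ)/def2-SVP puts this step's electronic reaction energy too low: on the same geometries ωB97M-V/def2-TZVP gives +17.5 kcal/mol. In free energy that makes +4.5 kcal/mol, which is uphill, not downhill.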